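The groups on the reacting atoms can be read straight off the starting ring, `C[C@:7]1(c2ccc(C#N)cc2)[CH:9]=[CH:1][CH2:6][S:5]1(=O)=O`. C7 carries a methyl group and a phenyl ring with a cyano group para to the point of attachment, and it has no hydrogen; its two ring neighbours are S5 and C9. C6, the other carbon on S5, is a methylene carbon with two hydrogens. S5 itself bears two oxygens, each by a double bond. Between C7 and C6 stand C9 and C1, each with one hydrogen and joined to each other by a double bond. The ring has five atoms: S5, C7, C9, C1 and C6. C7 is drawn as a stereocentre. The product side has two separate molecules, the open-chain `C/[C:7](c1ccc(C#N)cc1)=[CH:9]\[CH:1]=[CH2:6]` and `O=[S:5]=O`. As drawn, from left to right, this step is a cheletropic loss of sulfur dioxide from a 3-sulfolene to a diene.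

The sulfur is cut from both of its carbons: C7-S5 breaks and C6-S5 breaks. No new bond joins two atoms that were apart in the ring. S5 and its two oxygens make up the sulfur dioxide. In the carbon chain, C7-C9 rises to a double bond, C1-C6 rises to a double bond, and C9-C1 drops to a single bond. The stereocentre at C7 is gone in the diene, where that carbon is one end of the C7-C9 double bond, with the methyl group and the aryl ring on it. C6 is the methylene end of the chain.

The energies are electronic, in the gas phase; by reaction energy is meant the difference between the separate, relaxed molecules of the two sides; both levels are run on one set of geometries, from B3LYP-D3(BJ)/def2-SVP. This step's reaction energy reads 5.4 kcal/mol at B3LYP-D3(BJ)/def2-SVP and 13.7 kcal/mol at ωB97M-V/def2-TZVP; the shift is +8.3 kcal/mol. Within the class, over 493 counted steps, the median shift is +8.8 kcal/mol and eight of ten fall between +7.6 kcal/mol and +10.1 kcal/mol; among those counted, this step lies inside that span. For a further step of this class, the class's rule gives that step's reaction energy at ωB97M-V/def2-TZVP as the one at B3LYP-D3(BJ)/def2-SVP plus 8.8 kcal/mol, give or take 1.3 kcal/mol, that span's farthest reach from its median; such a margin covers the move from one level to the other and says nothing of the error left at the second. Worked on this step, 5.4 kcal/mol plus 8.8 kcal/mol makes 14.2 kcal/mol; at ωB97M-V/def2-TZVP the calculation gives 13.7 kcal/mol, a gap of 0.5 kcal/mol, inside the margin.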